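I start with the bonds in `CC(=O)[C:7](C)=[N+:1]=[N-:6].c1cc([C:3]#[CH:2])co1>>CC(=O)[C@:7]1(C)[N:1]=[N:6][CH:2]=[C:3]1c1ccoc1`. C7-C3 has to form, and N6-C2 has to form. Nothing breaks outright. C7-N1 drops to a single bond. C3-C2 is a triple bond in the alkyne and a double bond in the product. I walk around the new ring of the product and count its atoms: C7, N1, N6, C2, C3. That makes five. C7 carries the methyl group and the carbonyl group. C3 carries the other ring, the one with the oxygen atom.

As drawn, from left to right, this step is a 1,3-dipolar cycloaddition of a diazo compound to an alkyne.

I settle the structures now. The saddle point and the minima on both sides were optimised at B3LYP-D3(BJ)/def2-SVP. At the saddle point the reacting atoms C7, N1, N6, C2 and C3 form a ring. The carbonyl group on C7 is s-trans: its oxygen lies on the side of its bond to C7 away from the double bond C7-N1. Every other level I use is a single point on those structures. That leaves me two questions. How high is this saddle point above the two separate molecules? How far does that height differ from level to level?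

From here on, energies are given in electronic energy at B3LYP-D3(BJ)/def2-SVP in the gas phase and a barrier is counted from the separated molecules, unless something else is named. My starting figure is a 13.4 kcal/mol barrier in electronic energy above the separated molecules at B3LYP-D3(BJ)/def2-SVP in the gas phase. I keep the structures and take the first single point, which gives a 17.3 kcal/mol barrier in electronic energy above the separated molecules at M06-2X/6-311+G(d,p)//B3LYP-D3(BJ)/def2-SVP in the gas phase. The second single point comes out with a 19.8 kcal/mol barrier in electronic energy above the separated molecules at M06-2X/def2-TZVP//B3LYP-D3(BJ)/def2-SVP in the gas phase.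

Now I turn to the two ends of the step, the product against the separated reactants. The calculation yields a -49.8 kcal/mol reaction energy in electronic energy between the separate, relaxed molecules of the two sides at B3LYP-D3(BJ)/def2-SVP in the gas phase. The first single point has a -50.1 kcal/mol reaction energy in electronic energy between the separate, relaxed molecules of the two sides at M06-2X/6-311+G(d,p)//B3LYP-D3(BJ)/def2-SVP in the gas phase. The second one has a -46.7 kcal/mol reaction energy in electronic energy between the separate, relaxed molecules of the two sides at M06-2X/def2-TZVP//B3LYP-D3(BJ)/def2-SVP in the gas phase.

Back to the barrier. I set each single point against the level of the geometry, in the same order as before. Taking the first single point, from B3LYP-D3(BJ)/def2-SVP to M06-2X/6-311+G(d,p)//B3LYP-D3(BJ)/def2-SVP the barrier, counted from the separated molecules, rises by 3.9 kcal/mol; both barriers are in electronic energy in the gas phase. Taking the second single point, from B3LYP-D3(BJ)/def2-SVP to M06-2X/def2-TZVP//B3LYP-D3(BJ)/def2-SVP the barrier, counted from the separated molecules, rises by 6.4 kcal/mol; both barriers are in electronic energy in the gas phase.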